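A: How far does the barrier of this step differ from one level of theory to another?

B: Start with the step as drawn: `CC(=O)/[CH:7]=[N+:1](/C)[O-:5].C[C:3](C1CC1)=[CH2:2]>>CC(=O)[C@@H:7]1[N:1](C)[O:5][CH2:2][C@@:3]1(C)C1CC1`. C7 carries a hydrogen and an acetyl group, and it is double-bonded to N1. N1 bears a methyl group and O5, with a formal positive charge on N1 and a formal negative charge on O5. In the other molecule C2 is a methylene end, and C3 bears a methyl group and a cyclopropyl ring. As drawn, from left to right, this step is a 1,3-dipolar cycloaddition of a nitrone to an alkene. Two new bonds are needed: C7-C3 forms and O5-C2 forms. In the same step C7-N1 drops to a single bond and C3-C2 drops to a single bond. At the saddle point the reacting atoms form a ring of five atoms, exo, with the carbonyl group s-trans.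

That saddle point and the minima on both sides were optimised at B3LYP-D3(BJ)/def2-SVP, in gas phase. Every other level here is a single point on those structures. So your question splits in two. How high is the barrier at the level of the geometry, and what does each single point make of it?

What follows is electronic energy at B3LYP-D3(BJ)/def2-SVP in the gas phase, with each barrier counted from the separated molecules, wherever nothing else is named. The step faces a 12.0 kcal/mol barrier in electronic energy above the separated molecules at B3LYP-D3(BJ)/def2-SVP in the gas phase. Between its two sides the calculation finds a reaction energy of -23.6 kcal/mol in electronic energy between the separate, relaxed molecules of the two sides at B3LYP-D3(BJ)/def2-SVP in the gas phase.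

Now leave every atom where it stands and change the level. What does B3LYP/6-31G(d) make of these structures? Its single point carries a 23.6 kcal/mol barrier in electronic energy above the separated molecules at B3LYP/6-31G(d)//B3LYP-D3(BJ)/def2-SVP in the gas phase. The two sides of the step come with a reaction energy of -14.3 kcal/mol in electronic energy between the separate, relaxed molecules of the two sides at B3LYP/6-31G(d)//B3LYP-D3(BJ)/def2-SVP in the gas phase. Set against the geometry's own level, from B3LYP-D3(BJ)/def2-SVP to B3LYP/6-31G(d)//B3LYP-D3(BJ)/def2-SVP the barrier, counted from the separated molecules, rises by 11.6 kcal/mol; both barriers are in electronic energy in the gas phase.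

The next level keeps that basis set and changes the functional. Here the saddle point carries a 12.8 kcal/mol barrier in electronic energy above the separated molecules at M06-2X/6-31G(d)//B3LYP-D3(BJ)/def2-SVP in the gas phase. The two sides come with a reaction energy of -34.3 kcal/mol in electronic energy between the separate, relaxed molecules of the two sides at M06-2X/6-31G(d)//B3LYP-D3(BJ)/def2-SVP in the gas phase. Against the geometry's own level, from B3LYP-D3(BJ)/def2-SVP to M06-2X/6-31G(d)//B3LYP-D3(BJ)/def2-SVP the barrier, counted from the separated molecules, moves by 0.8 kcal/mol: the two values count as about the same; both barriers are in electronic energy in the gas phase.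

Then turn to the basis set of the geometry's own level, with another functional. What stands at PBE0-D3(BJ)/def2-SVP? The calculation arrives at an 11.0 kcal/mol barrier in electronic energy above the separated molecules at PBE0-D3(BJ)/def2-SVP//B3LYP-D3(BJ)/def2-SVP in the gas phase. Across the step there is a reaction energy of -30.8 kcal/mol in electronic energy between the separate, relaxed molecules of the two sides at PBE0-D3(BJ)/def2-SVP//B3LYP-D3(BJ)/def2-SVP in the gas phase. Once again against the geometry's own level, from B3LYP-D3(BJ)/def2-SVP to PBE0-D3(BJ)/def2-SVP//B3LYP-D3(BJ)/def2-SVP the barrier, counted from the separated molecules, moves by 1.0 kcal/mol: the two values count as about the same; both barriers are in electronic energy in the gas phase.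

One level remains, and its functional and basis set both appear nowhere else in this list. What does ωB97X-D/def2-TZVP assign to the saddle point? Its single point carries a 19.2 kcal/mol barrier in electronic energy above the separated molecules at ωB97X-D/def2-TZVP//B3LYP-D3(BJ)/def2-SVP in the gas phase. The two sides of the step come with a reaction energy of -25.6 kcal/mol in electronic energy between the separate, relaxed molecules of the two sides at ωB97X-D/def2-TZVP//B3LYP-D3(BJ)/def2-SVP in the gas phase. Measured from the geometry's own level, from B3LYP-D3(BJ)/def2-SVP to ωB97X-D/def2-TZVP//B3LYP-D3(BJ)/def2-SVP the barrier, counted from the separated molecules, rises by 7.2 kcal/mol; both barriers are in electronic energy in the gas phase.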